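Start with what the drawing shows. In `C/[CH:2]=[CH:9]/[CH2:5][O:6]/[CH:7]=[CH:3]/CC#N` an allyl vinyl ether is laid out along six atoms: C2, C9, C5, O6, C7 and C3. C2 carries a methyl group and is joined by a double bond to C9. C5 is a methylene group between C9 and the ether oxygen O6. On the other side of O6 stands the double bond from C7 to C3, and C3 carries a methylene group that ends in a cyano group.

The product `C[C@H:2]([CH:9]=[CH2:5])[C@@H:3](CC#N)[CH:7]=[O:6]` tells which bonds have to move. C3-C2 forms, and O6-C5 breaks. C7-O6 rises to a double bond, which gives the aldehyde, and C5-C9 rises to a double bond, which gives the terminal vinyl group. C3-C7 drops to a single bond, and so does C9-C2. C2 and C3 both become stereocentres, each keeping the group that it had. At the transition state the reacting atoms form a ring of six atoms, and its shape in the calculation is a boat.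

What does it cost to reach this saddle point? And does the answer depend on where the count begins and on the method that supplies the energy?

A convention has to be fixed before any value: energies are given in electronic energy at ωB97M-V/def2-TZVP//B3LYP-D3(BJ)/def2-SVP in the gas phase, unless something else is named, and a barrier is counted from the reactant at its lowest located minimum. On these terms the rearrangement has a 36.9 kcal/mol barrier in electronic energy above the reactant at its lowest located minimum at ωB97M-V/def2-TZVP//B3LYP-D3(BJ)/def2-SVP in the gas phase.

Now the starting point of the count. Following the path back from the saddle point leads to a minimum of its own, and from there the calculation gives a 36.9 kcal/mol barrier in electronic energy above the minimum at the reactant end of the path at ωB97M-V/def2-TZVP//B3LYP-D3(BJ)/def2-SVP in the gas phase.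

Next the method, with the geometries left untouched. Side by side, the barrier in electronic energy above the reactant at its lowest located minimum in the gas phase, always with the saddle point and the minima on both sides as optimised at B3LYP-D3(BJ)/def2-SVP, comes to 30.1 kcal/mol at B3LYP-D3(BJ)/def2-SVP, 28.7 kcal/mol at B3LYP-D3(BJ)/def2-TZVP, 37.2 kcal/mol at M06-2X/6-311+G(d,p), 32.8 kcal/mol at PBE0-D3(BJ)/def2-TZVP and 36.9 kcal/mol at ωB97M-V/def2-TZVP. Each of these can be set against the method that produced the geometries. With the same functional, going from B3LYP-D3(BJ)/def2-SVP to B3LYP-D3(BJ)/def2-TZVP//B3LYP-D3(BJ)/def2-SVP, in electronic energy in the gas phase, lowers the barrier, counted from the reactant at its lowest located minimum, by 1.4 kcal/mol. With another functional, going from B3LYP-D3(BJ)/def2-SVP to PBE0-D3(BJ)/def2-TZVP//B3LYP-D3(BJ)/def2-SVP, in electronic energy in the gas phase, raises the barrier, counted from the reactant at its lowest located minimum, by 2.7 kcal/mol. For one further functional, going from B3LYP-D3(BJ)/def2-SVP to M06-2X/6-311+G(d,p)//B3LYP-D3(BJ)/def2-SVP, in electronic energy in the gas phase, raises the barrier, counted from the reactant at its lowest located minimum, by 7.1 kcal/mol.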